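Two partners meet in this step, the diol `CC[CH:7]([OH:2])[CH2:5]O` and the imine `[NH:6]=[CH2:3]`. C7 carries an ethyl group and the hydroxyl group with O2 and H2, and it is joined to C5. C5 is a methylene carbon with a second hydroxyl group of its own, whose oxygen has no label. In the imine, C3 is a methylene end, double-bonded to N6, and N6 carries one hydrogen.

What do the two sides of the arrow say? The whole step is drawn as `CC[CH:7]([OH:2])[CH2:5]O.[NH:6]=[CH2:3]>>CC[CH:7]=[O:2].O[CH2:5][CH2:3][NH2:6]`. The products are the aldehyde `CC[CH:7]=[O:2]` and the amino alcohol `[NH2:6][CH2:3][CH2:5]O`. Two bonds form and two break: C5-C3 and N6-H2 are new, while C5-C7 and H2-O2 are lost. C7-O2 rises to a double bond, and C3-N6 drops to a single bond. The ethyl group stays on C7, and the hydroxyl group stays on C5. At the transition state the reacting atoms O2, H2, N6, C3, C5 and C7 form a ring of six atoms.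

How should such a ring reorganise, judging from the structures alone? The forecaster pictured one concerted pericyclic event. It reasoned that the imine nitrogen would be a reasonable acceptor for the hydrogen and the imine carbon a reasonable acceptor for the carbon fragment. The forecaster concluded that this balance would keep the path from splitting into ionic events, so the path should run in one stage.

What should the step cost? The forecaster judged it costly to break C5-C7 and H2-O2 in the same step. It expected the new carbonyl pi bond and the new N6-H2 to pay the cost back largely behind the transition state. A high barrier should follow from that.

And what sequence should the atoms keep? The forecaster argued that the hydrogen would have to leave its strong partner before the weaker new contact developed. It therefore expected H2-O2 to change before N6-H2. The forecaster also expected the cleavage of C5-C7 to be the slowest motion. That motion should push the saddle point past the midpoint and make the transition state late.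

Now to the calculation, and along the path. Energies are given in electronic energy at B3LYP-D3(BJ)/def2-SVP in the gas phase, unless something else is named, and a barrier is counted from the complex of the two partners. Charges are IAO charges and bond orders are Wiberg bond orders in the IAO basis. The bonds to watch in the ring are the two at H2 and the two at C5. At 25% of the stretch of the path in which the bonds change the electronic energy at B3LYP-D3(BJ)/def2-SVP in the gas phase is 51.0 kcal/mol above the complex of the two partners, with C5-C3 at 2.52 Å (bond order 0.07), N6-H2 at 1.33 Å (0.37), C5-C7 at 1.96 Å (0.78), H2-O2 at 1.16 Å (0.51).

Where on this stretch does the saddle point lie? The transition state comes at 40% of the stretch of the path in which the bonds change. The blind forecast that the transition state would be late does not hold: judged by how far the bond changes have come, the transition state is central.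

How do the four bonds stand against one another at that saddle point? At the transition state, H2-O2 is further along than C5-C7, and at the transition state, C5-C7 is further along than C5-C3. The guess that the cleavage of C5-C7 would be the slowest motion does not hold: the formation of C5-C3 lags behind it.

How high is the saddle point? The climb to it comes out as a barrier of 61.6 kcal/mol in electronic energy above the complex of the two partners at B3LYP-D3(BJ)/def2-SVP in the gas phase. Beside it stands a barrier of 70.9 kcal/mol in electronic energy above the complex of the two partners at ωB97M-V/def2-TZVP//B3LYP-D3(BJ)/def2-SVP in the gas phase. Turning to the height of the climb, the blind forecast of 38.0 kcal/mol for the barrier in electronic energy above the complex of the two partners at B3LYP-D3(BJ)/def2-SVP in the gas phase was 23.6 kcal/mol too low.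

Does the path break into parts? The blind forecast that the path would run in one stage holds: the path has a single stage.

Do the bonds change together or one after the other? Along the path H2-O2 changes before C5-C3, and along the path C5-C3 lags behind N6-H2. The two bonds at H2 come next. H2-O2 reaches half of its change at 29% of the stretch of the path in which the bonds change. N6-H2 reaches half of its change at 29% of that stretch. The blind forecast that H2-O2 would change before N6-H2 along the path stays open: the calculation does not settle it.

What has become of the pair at C5 at a point beyond the saddle? At 75% of the stretch of the path in which the bonds change the electronic energy at B3LYP-D3(BJ)/def2-SVP in the gas phase is 36.7 kcal/mol above the complex of the two partners, with C5-C3 at 2.02 Å (bond order 0.75), N6-H2 at 1.02 Å (0.86), C5-C7 at 2.46 Å (0.08), H2-O2 at 1.82 Å (0.06).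

The point at 75% of that stretch is not the path's end: its energy stands 45.0 kcal/mol above the minimum at the product end of the path. The step has a reaction energy in electronic energy between the minima at the two ends of the path at B3LYP-D3(BJ)/def2-SVP in the gas phase that comes to -8.3 kcal/mol.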